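A: The bonds first, on this step: `[Pd:5](<-[P:2](C)(C(C)(C)C)C(C)(C)C)([C@@H:3](C(=O)OC)[CH2:4]c1c(-c2c([nH]c3c(c2)c(n(C)n3)N)=O)c(ccc1)Cl)[Br:1]>>[PdH:5]<-1(<-[CH:3](=[CH:4]1c1c(-c2cc3c(nn(c3N)C)[nH]c2=O)c(Cl)ccc1)C(OC)=O)([Br:1])<-[P:2](C(C)(C)C)(C(C)(C)C)C`

B: By the drawing, Pd5-H4 forms, and C4-H4 breaks; C4 joins Pd5 as part of the bound alkene.

A: The drawing shows a beta-hydride elimination at palladium. Arrows in the drawing mark atoms through which ligands lend electrons to the metal, and neighbouring carbons with arrows are held side-on as one unit.

B: A neural network potential named OrbMol v2 produced the energies and structures. At the start Pd5 holds di-tert-butylmethylphosphine and bromide. It is not drawn, but at the start H4 and C4 are already held by Pd5, an agostic contact.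

A: At the start C3 stands across Pd5 from P2, at the end the former H4 from Br1, and no rearranged form was computed. The bound alkene ends with its two groups on opposite sides of the double bond. On the carbons, C3 carries a methyl ester, and C4 carries a benzene ring with a chlorine and, between that chlorine and the attachment to C4, a fused pair of rings.

B: The blind forecast had the drawing, the type of step and a note on the start, and no number.

A: The forecaster saw the C4-H4 bond already sitting on the metal, with no phosphine or bromide to lose and no rotation needed to open a site. The forecaster therefore judged the step a short slide of H4 onto Pd5, with C3 and C4 turning into a side-on alkene, and that pointed to a small barrier. The forecaster reasoned that the bulky phosphine left Pd5 hungry for electrons, and that bromide, a weak partner opposite H4, gave the new hydride a comfortable seat. C3 opposite P2 struck the forecaster as a strained arrangement, which the shift relieved by swapping a strong alkyl donor for a weaker alkene donor. Against that, the forecaster weighed the ester on C3, which strengthened the metal-carbon bond and made the alkene a poorer donor, and the crowded aryl group on C4, which hindered flattening of the alkene though its conjugation helped a little. An electron-poor alkene and a hydride product not strongly favoured led the forecaster to place the saddle point moderately late, with Pd5-H4 already near a true hydride length and C4-H4 well stretched.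

B: Now the calculation, starting with the hydrogen in transit. Before the step C4-H4 is 1.23 Å, at the transition state 1.67 Å. The guess of 1.50 Å for C4-H4 at the saddle turned out 0.17 Å too short. Pd5-H4 goes from 1.56 Å in the transition state to 1.52 Å after the step. The guess for Pd5-H4 at the saddle, 1.58 Å, proved 0.02 Å too long.

A: Next come the carbons on the metal. Pd5-C4 is 2.30 Å before the step and 2.27 Å at the transition state. Pd5-C3 goes from 2.04 Å through 2.14 Å in the transition structure to 2.30 Å. C3-C4 is 1.47 Å before the step, 1.40 Å in the transition state and 1.36 Å after the step.

B: The ligands complete the geometry. At the saddle point Pd5-P2 measures 2.31 Å; it is 2.36 Å before the step and 2.26 Å after the step. Before the step Pd5-Br1 is 2.46 Å, at the saddle point 2.51 Å, after the step 2.54 Å.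

A: Now the energies. OrbMol v2 was fitted to ωB97M-V/def2-TZVPD; a small network trained at this level on similar steps corrected its electronic energies.

B: Zero-point energy is left out of the electronic energies, while a hydrogen moves in this step.

A: Counting starts at the first minimum, in gas-phase electronic energy.

B: The computation finds a climb of 1.9 kcal/mol to the saddle point. The barrier belongs to one starting conformer.

A: The forecast of 6.0 kcal/mol for the barrier was 4.1 kcal/mol too high. End minus start is -0.9 kcal/mol, too little to call one the lower.

B: One barrier of the step, forward or back, is near the error of the method.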